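The question is what happens, bond by bond, in the step `O=[C:3]=[C:7](Cl)Cl.CCOC(=O)[C:1]#[CH:5]>>CCOC(=O)[C:1]1=[CH:5][C:7](Cl)(Cl)[C:3]1=O`, and how high its barrier is. Two bonds have to form, C7-C5 and C3-C1. C7-C3 drops to a single bond, and C1-C5 is drawn triple on the left and double on the right. The product, `CCOC(=O)[C:1]1=[CH:5][C:7](Cl)(Cl)[C:3]1=O`, holds a ring of four carbon atoms. As drawn, from left to right, this step is a [2+2] cycloaddition of a ketene with an alkyne to a cyclobutenone. Partner A is `O=[C:3]=[C:7](Cl)Cl`, which bears C3 and C7, and partner B is `[CH:5]#[C:1]C(=O)OCC`, which bears C1 and C5. C3 carries the oxygen atom and C7 the two chlorine atoms; C1 carries the ester group and C5 one hydrogen atom. Each new bond joins one atom of partner A to one of partner B, and the ends of the two partners carry different groups. Do the two new bonds then grow at one pace, or does one of them run in front?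

Start with the geometry: how long are the forming bonds at the saddle point? The optimised structure has C7-C5 at 2.89 Å and C3-C1 at 1.78 Å at the transition state. Which of the two has come further? For this question, charges are IAO charges and bond orders are Wiberg bond orders in the IAO basis, at B3LYP-D3(BJ)/def2-SVP. At the transition state, C7-C5 is less advanced than C3-C1. In the calculation, C7-C5 has made 13% of its change in bond order at the transition state, and C3-C1 has made 49% of its change in bond order. The structure also carries a synchronicity of 0.43 at the transition state. Of the bonds drawn as multiple, the same structure has C7-C3 with a bond order of 1.41 at the transition state and C1-C5 with a bond order of 2.34. Where between reactant and product does the saddle point lie? This is an early transition state, and on average the two forming bonds stand at 31% of their change in bond order at the transition state.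

Which partner gives electrons? Partner B has given up 0.20 e of charge at the transition state, and partner A has taken up 0.20 e of charge at the transition state.

For the energies, energies are given in electronic energy at ωB97X-D/def2-SVP//B3LYP-D3(BJ)/def2-SVP in the gas phase and a barrier is counted from the complex of the two partners, unless something else is named. What does it cost to bend each partner into shape? The electronic distortion energy of partner A at B3LYP-D3(BJ)/def2-SVP in the gas phase, 23.7 kcal/mol, is larger than that of partner B, 6.6 kcal/mol. The two bent partners then meet with an electronic interaction energy of -15.6 kcal/mol between the two distorted partners at the transition state at B3LYP-D3(BJ)/def2-SVP in the gas phase. How high is the barrier? The climb comes out as a 25.8 kcal/mol barrier at ωB97X-D/def2-SVP//B3LYP-D3(BJ)/def2-SVP in the gas phase, in electronic energy, above the complex of the two partners. And where does the step end? The path closes with a -57.0 kcal/mol reaction energy at ωB97X-D/def2-SVP//B3LYP-D3(BJ)/def2-SVP in the gas phase, in electronic energy, between the minima at the two ends of the path.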